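Read from the drawing, the reaction `[CH2:7]=[CH2:1].[H]/N=C/[C:8](=[C:3]=N)[CH3:4]>>[H]/N=C/[C:8](/[C:3](=N\[H])[CH2:1][CH3:7])=[CH2:4]` brings together ethylene, which carries nothing beyond its hydrogens, and a molecule with an imine group and a methyl group on the same carbon. A carbon-carbon bond forms, a carbon-hydrogen bond forms, a carbon-hydrogen bond breaks, a carbon-carbon single bond becomes a double bond and two carbon-carbon double bonds become single bonds: this step and the other members of its class, steps that start from two molecules, taken from a public data set and computed anew, share this pattern of bonds. Of a structure only the changing bonds, and which of them have an atom in common, decide on membership; 10 non-hydrogen atoms is the largest member's size. In the larger molecule that carbon is C8: it holds the imine group and the methyl carbon C4, and it is doubly bonded to C3. C3 stands in the middle of a cumulated pair of double bonds, one to C8 and the other to a nitrogen that bears a hydrogen. C4 holds three hydrogens, and H4 is the one transferred. C1 and C7 are the two methylene ends of ethylene. The C4-H4 bond breaks, and the former H4 is bound to C7 in the new C7-H4 bond. The new C1-C3 bond joins the two molecules. C1-C7 drops to a single bond, C3-C8 drops to a single bond, and C8-C4 rises to a double bond. At the saddle point C1, C3, C8, C4, H4 and C7 form a ring of six atoms. In the product C3 bears an ethyl group, built from C1 and C7, and C8 bears C4 as a methylene end. Gas phase, electronic energies, barriers from the separated molecules; the geometries come from B3LYP-D3(BJ)/def2-SVP. 36.2 kcal/mol at M06-2X/def2-TZVP, 36.9 kcal/mol at ωB97M-V/def2-TZVP: this step's barrier moves by +0.7 kcal/mol between the two. Eight of ten of the 41 steps of its class computed alike show a move between +0.5 kcal/mol and +1.5 kcal/mol, with a median of +1.1 kcal/mol: this step lies inside that span. Take the barrier at M06-2X/def2-TZVP of a next step computed alike and add the median of its class; the barrier at ωB97M-V/def2-TZVP should lie within 0.6 kcal/mol of that: eight of ten or more of the counted steps lay inside. For this step the sum of 36.2 kcal/mol and the median is 37.3 kcal/mol; the barrier at ωB97M-V/def2-TZVP is 36.9 kcal/mol, 0.4 kcal/mol away, within the allowance; without the median the distance is 0.7 kcal/mol. This step is one of the 41 steps counted.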